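The forecaster thought at once of a closing ring on seeing `C/[CH:4]=[CH:9]/[CH:6]=[CH:1]/Cl.Clc1ccccc1[CH:5]=[O:8]>>C[C@@H:4]1[CH:9]=[CH:6][C@H:1](Cl)[C@H:5](c2ccccc2Cl)[O:8]1`.

As drawn, from left to right, this step is a hetero-Diels-Alder reaction of a diene with a heterodienophile.

Partner A is `C/[CH:4]=[CH:9]/[CH:6]=[CH:1]/Cl`, which bears C1, C4, C6 and C9, and partner B is `[O:8]=[CH:5]c1ccccc1Cl`, which bears C5 and O8.

C1 carries the chlorine and C4 the methyl group, while C5 is the carbonyl carbon and bears the chlorinated aryl ring. C1 bonds to C5 and C4 bonds to O8, so a ring of six atoms closes. C6-C9 rises to a double bond, and C1-C6, C9-C4 and C5-O8 each drop to a single bond.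

How hard should the step be? The forecaster judged the chain a middling nucleophile. It reasoned that the methyl group would help a little and that the chlorine on C1 would withdraw electrons. It thought that the ortho chlorine should sharpen the aldehyde carbon as an electrophile and that the aryl ring should also calm the carbonyl by conjugation. The forecaster concluded that a step with no catalyst would face a hard climb.

What should the bonds look like at the saddle point? The forecaster reasoned that the nucleophilic end of the chain would reach for the electrophilic carbonyl carbon. It expected C1-C5 to be short at the saddle point, with C1 as the softer terminus. It thought that O8 would stay largely carbonyl-like and that the methyl group on C4 would hinder its approach. It expected C4-O8 to remain long. The forecaster concluded that a short C1-C5, a long C4-O8 and a hard climb would mean a central transition state.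

How high is the climb? Energies are given in electronic energy with zero-point energy at ωB97M-V/def2-TZVP//B3LYP-D3(BJ)/def2-SVP in the gas phase and a barrier is counted from the separated molecules, unless something else is named. The step as a whole carries a reaction energy of -23.0 kcal/mol between the separate, relaxed molecules of the two sides, in electronic energy with zero-point energy at ωB97M-V/def2-TZVP//B3LYP-D3(BJ)/def2-SVP in the gas phase. One set of structures, the saddle point and the minima on both sides as optimised at B3LYP-D3(BJ)/def2-SVP, gives a barrier in electronic energy with zero-point energy above the separated molecules in the gas phase of 18.6 kcal/mol at B3LYP-D3(BJ)/def2-SVP, 31.5 kcal/mol at B3LYP/6-31G(d), 21.7 kcal/mol at M06-2X/6-31G(d), 27.3 kcal/mol at ωB97X-D/def2-TZVP and 24.1 kcal/mol at ωB97M-V/def2-TZVP. The blind forecast of 29.5 kcal/mol for the barrier in electronic energy with zero-point energy above the separated molecules at ωB97M-V/def2-TZVP//B3LYP-D3(BJ)/def2-SVP in the gas phase turned out 5.4 kcal/mol too high.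

What does the saddle point itself look like? The structure at the top of the path has a single imaginary frequency of 513i cm-1, and the path runs in one stage. This saddle point is endo, and its reacting atoms form a ring of six atoms.

Start with the carbon-carbon bond. The optimised structure has C1-C5 at 2.14 Å at the transition state. The forecast of 2.05 Å for C1-C5 turned out 0.09 Å too short, which counts as a hit.

The carbon-oxygen bond comes next. The same structure has C4-O8 at 1.91 Å. The forecast of 2.50 Å for C4-O8 turned out 0.59 Å too long. The finished ring has C1-C5 at 1.56 Å at the product end of the path and C4-O8 at 1.43 Å.

Which way does charge move between the partners? By bond order is meant the Wiberg bond order in the IAO basis, by charge the IAO charge, at B3LYP-D3(BJ)/def2-SVP. The frontier orbitals of the separate partners include the HOMO of partner A at -6.2 eV at B3LYP-D3(BJ)/def2-SVP and the LUMO of partner B at -2.2 eV at B3LYP-D3(BJ)/def2-SVP. Set against the other pairing, the gap from the HOMO of partner B to the LUMO of partner A at B3LYP-D3(BJ)/def2-SVP, 6.2 eV, is larger than the gap from the HOMO of partner A to the LUMO of partner B at B3LYP-D3(BJ)/def2-SVP, 4.0 eV. Partner A has given up 0.21 e of charge at the transition state, and partner B has taken up 0.21 e of charge at the transition state. The aldehyde carbon shows 0.25 e on C5 at the reactant end of the path beside 0.14 e on C5 at the transition state. The methyl-bearing end of the chain shows -0.12 e on C4 at the reactant end of the path beside 0.05 e on C4 at the transition state.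

How far has the whole change come at the saddle point? The new bonds stand at C1-C5 with a bond order of 0.41 and C4-O8 with a bond order of 0.43. Around them the chain shows C6-C9 with a bond order of 1.48, C1-C6 with a bond order of 1.37 and C9-C4 with a bond order of 1.34. The aldehyde's own link shows C5-O8 with a bond order of 1.38. C1-C5 stands at 44% of its change in bond order, and C4-O8 stands at 45% of its change in bond order. At the transition state, C4-O8 and C1-C5 are about equally far along. The two forming bonds have made 45% of their change in bond order on average at the transition state. The blind forecast that the transition state would be central holds: the saddle point is central.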